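`C[C:1](C#N)=[N+:6]=[N-:5].FC(F)(F)[N:4]=[CH2:2]`

Start with the bonds to be made, C1-C2 and N5-N4, in the reaction as drawn: `C[C:1](C#N)=[N+:6]=[N-:5].FC(F)(F)[N:4]=[CH2:2]>>C[C@:1]1(C#N)[N:6]=[N:5][N:4](C(F)(F)F)[CH2:2]1`. As drawn, from left to right, this step is a 1,3-dipolar cycloaddition of a diazo compound to an imine. Nothing leaves: every atom of both molecules ends up in the product.

The diazo compound is `C[C:1](C#N)=[N+:6]=[N-:5]`. Its carbon, C1, carries a methyl group and a cyano group. The diazo chain runs from C1 through N6 to N5, with double bonds drawn along it, a formal plus charge on N6 and a formal minus charge on N5. The imine is `FC(F)(F)[N:4]=[CH2:2]`. Its methylene end, C2, is double-bonded to N4, and N4 carries a trifluoromethyl group.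

Now pair the ends of the two molecules. The carbon end of the diazo chain, C1, bonds to the methylene carbon C2, and C1-C2 is a new carbon-carbon bond. The terminal nitrogen N5 bonds to the imine nitrogen N4, and N5-N4 is a new nitrogen-nitrogen bond. C1-N6 drops to a single bond, and C2-N4 drops to a single bond. The methyl, cyano and trifluoromethyl groups are drawn unchanged on both sides. At the saddle point the reacting atoms form a ring of five atoms.

The product is `C[C@:1]1(C#N)[N:6]=[N:5][N:4](C(F)(F)F)[CH2:2]1`. Its new five-membered ring holds C1, C2, N4, N5 and N6, with a double bond drawn between N5 and N6 and no formal charges left. C1 now bears four different groups and is drawn with one configuration, and N4 keeps its trifluoromethyl group as a ring nitrogen.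

Counted from the separated molecules: electronic energies, gas phase, geometries from B3LYP-D3(BJ)/def2-SVP throughout. +1.7 kcal/mol: by so much this step's barrier moves from B3LYP-D3(BJ)/def2-SVP, 10.1 kcal/mol, to ωB97M-V/def2-TZVP, 11.8 kcal/mol. The class's own record, 54 steps computed alike: a median move of +3.2 kcal/mol, eight of ten from +2.0 kcal/mol to +4.2 kcal/mol: this step lies under the lower end of that span. For a next step of this class computed alike: add the class's median to the barrier at B3LYP-D3(BJ)/def2-SVP and allow for 1.2 kcal/mol: in eight of ten or more of these steps the sum lay that near the barrier at ωB97M-V/def2-TZVP. On this step itself 10.1 kcal/mol with the median added gives 13.3 kcal/mol, 1.5 kcal/mol from the 11.8 kcal/mol at ωB97M-V/def2-TZVP: outside that allowance; with nothing added the two barriers lie 1.7 kcal/mol apart; this step is one of the 54 steps counted.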